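`COC(=O)[C:8]1=[CH:7][C@@H:6]2[C@@H](CO)[C@H](C)[C@H:9]1[O:1][C:2]2=O`

Read the groups first. C8 carries the methyl ester and is double-bonded to C7. C9, next door to C8, carries the ring oxygen O1, and its other ring neighbour bears a methyl group. C6, next door to C7, carries the lactone carbonyl carbon C2, and its other ring neighbour bears a hydroxymethyl group. O1 and C2 are bonded to each other. The carbon ring of the reactant has six members, and a lactone bridge spans it.

The step as drawn is `COC(=O)[C:8]1=[CH:7][C@@H:6]2[C@@H](CO)[C@H](C)[C@H:9]1[O:1][C:2]2=O>>COC(=O)[C:8]1=[CH:9][C@@H](C)[C@H](CO)[CH:6]=[CH:7]1.O=[C:2]=[O:1]`. As drawn, from left to right, this step is a retro-Diels-Alder loss of carbon dioxide from the bicyclic adduct of a 2-pyrone and an alkene. Two bonds break, C6-C2 and C9-O1, and the bridge leaves as carbon dioxide. In the ring, C7-C8 drops to a single bond, while C6-C7 and C8-C9 each rise to a double bond, as does O1-C2 in the departing bridge.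

The forecaster thought the ester bond C9-O1 weaker than the sturdier carbon-carbon bond C6-C2, and it expected C9-O1 to run ahead. It reasoned that C2 would take on its carbon dioxide character only once both bonds had loosened. It expected both bonds to change in one passage through a single transition state, with no pause at an intermediate. The forecaster judged carbon dioxide a very stable molecule to lose, and it expected a central transition state. The forecaster reasoned from related bicyclic lactones for the barrier, and it judged that nothing here would make this case unusually easy.

For the calculation, what follows is electronic energy at B3LYP-D3(BJ)/def2-SVP in the gas phase wherever nothing else is named, with each barrier counted from the minimum at the reactant end of the path. Bond orders are Wiberg bond orders in the IAO basis and charges are IAO charges. The bonds to watch are C6-C2 and C9-O1: at 2% of the stretch of the path in which the bonds change the electronic energy at B3LYP-D3(BJ)/def2-SVP in the gas phase is 9.0 kcal/mol above the minimum at the reactant end of the path, with C6-C2 at 1.53 Å (bond order 0.92), C9-O1 at 1.60 Å (0.81).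

Where does the transition state lie? The transition state comes at 53% of the stretch of the path in which the bonds change. The blind forecast that the transition state would be central holds: the two breaking bonds have made 55% of their change in bond order at the transition state, on average: by that measure (under 40% early, over 60% late) it is central; where it lies on the way, in per cent of the stretch, is another measure.

How high is that pass? Computed on the path's geometry, the step costs a barrier of 37.1 kcal/mol in electronic energy above the minimum at the reactant end of the path at ωB97M-V/def2-TZVP//B3LYP-D3(BJ)/def2-SVP in the gas phase. The path itself shows a barrier of 30.2 kcal/mol in electronic energy above the minimum at the reactant end of the path at B3LYP-D3(BJ)/def2-SVP in the gas phase. The blind forecast of 33.0 kcal/mol for the barrier in electronic energy above the minimum at the reactant end of the path at B3LYP-D3(BJ)/def2-SVP in the gas phase lies 2.8 kcal/mol over the calculated value.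

Do C6-C2 and C9-O1 change together or one after the other? The blind forecast that C9-O1 would change before C6-C2 along the path holds: along the path C6-C2 lags behind C9-O1. Along the way, C9-O1 is half changed at 38% of the stretch of the path in which the bonds change, while C6-C2 is half changed at 60% of that stretch. On the shape of the path, the blind forecast that the path would run in one stage holds: the path runs in one stage.

Past the transition state, look again at C6-C2 and C9-O1: at 96% of the stretch of the path in which the bonds change the electronic energy at B3LYP-D3(BJ)/def2-SVP in the gas phase is 13.8 kcal/mol above the minimum at the reactant end of the path, with C6-C2 at 2.35 Å (bond order 0.10), C9-O1 at 2.50 Å (0.03). At 96% of that stretch the path is not yet at its end: the energy there lies 18.6 kcal/mol above the minimum at the product end of the path. The step has a reaction energy in electronic energy between the minima at the two ends of the path at B3LYP-D3(BJ)/def2-SVP in the gas phase that comes to -4.8 kcal/mol.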